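As drawn, both molecules carry their groups on or right beside the atoms that react. In the diene `C=CC(=C)C(F)(F)F`, labelled `FC(F)(F)[C:2]([CH:7]=[CH2:9])=[CH2:5]`, a trifluoromethyl group sits on C2, one of the two inner carbons of the four-carbon chain, and the other inner carbon, C7, bears a single hydrogen. The ends of the chain, C5 and C9, are unsubstituted methylene carbons: C5 is attached to the substituted carbon C2, and C9 is attached to C7. The partner `CC(=O)/C=C/Cl`, labelled `CC(=O)/[CH:8]=[CH:4]/Cl`, is an open-chain alkene with one substituent and one hydrogen on each of its two alkene carbons. C8 bears an acetyl group, and C4 bears a chlorine atom, on the opposite side of the double bond. The acetyl carbonyl is thus attached directly to a reacting carbon, and so is the chlorine atom.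

The whole change is written as `FC(F)(F)[C:2]([CH:7]=[CH2:9])=[CH2:5].CC(=O)/[CH:8]=[CH:4]/Cl>>CC(=O)[C@@H:8]1[CH2:5][C:2](C(F)(F)F)=[CH:7][CH2:9][C@H:4]1Cl`. The new bond C9-C4 forms between one end of the chain and the chlorine-bearing carbon, and the new bond C5-C8 forms between the other end and the acetyl-bearing carbon. In the same step, C2-C5 drops to a single bond, C9-C7 drops to a single bond, C4-C8 drops to a single bond, and C7-C2 rises to a double bond.

The product `CC(=O)[C@@H]1CC(C(F)(F)F)=CC[C@H]1Cl`, labelled `CC(=O)[C@@H:8]1[CH2:5][C:2](C(F)(F)F)=[CH:7][CH2:9][C@H:4]1Cl`, is a cyclohexene whose six-membered ring runs C8, C5, C2, C7, C9, C4 and back to C8. The trifluoromethyl group stays on C2, now an alkene carbon of the ring, with C7 as its alkene partner. The acetyl group stays on C8 and the chlorine atom on C4; these are adjacent saturated ring carbons, each drawn with a defined configuration. C5 and C9 are now ring methylene carbons, C5 standing between C8 and C2, and C9 between C7 and C4.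

As drawn, this reaction is a Diels-Alder reaction; a card of that class is counted over 50 such reactions that we have computed ourselves, each with a path that joins its two ends; all of them are computed here along the path that puts the dienophile's carbonyl, cyano or nitro group exo (away from the diene's inner carbons) and places the carbon that bears it 1,3 to the diene's substituted carbon on the new ring, and pair a 2-substituted open-chain diene with an (E)-1,2-disubstituted alkene. Energies are electronic energies at ωB97M-V/def2-TZVP//B3LYP-D3(BJ)/def2-SVP in the gas phase; a barrier counts from the separated molecules. The card's barriers have a median of 19.4 kcal/mol; eight of ten lie between 16.4 kcal/mol and 24.2 kcal/mol. The card's test on itself: each member is left out in turn and given the median of the others; the mean absolute error is 2.6 kcal/mol, and 54% of the estimates lie within two kcal/mol. The card's estimate for this reaction, made without it, comes to 19.4 kcal/mol. Calculated, the barrier is 16.4 kcal/mol. That lies at the lower edge of the span of the card's middle eight tenths. The estimate is 3.0 kcal/mol too high; this miss is about as large as the card's mean error, 2.6 kcal/mol. At the saddle point, C9-C4: between 2.07 Å and 2.18 Å in eight of ten of the card's reactions, 2.13 Å by the card's estimate, 2.17 Å in the calculation; C5-C8: between 2.26 Å and 2.47 Å in eight of ten of the card's reactions, 2.38 Å by the card's estimate, 2.36 Å in the calculation. As judged by how far its bonds have changed, the saddle point is early.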